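`CC[N:2]=[N+:7]=[N-:9].COC(=O)OC[C:6]#[CH:8]>>CC[n:2]1[n:7][n:9][cH:8][c:6]1COC(=O)OC`

`CC[N:2]=[N+:7]=[N-:9].CC(=O)OCC[C:6]#[CH:8]>>CC[n:2]1[n:7][n:9][cH:8][c:6]1CCOC(C)=O`

The two reactions drawn here belong to one class: read from left to right, each is a 1,3-dipolar cycloaddition of an azide to an alkyne.

Same in the methoxycarbonyloxy member and the acetoxymethyl member: one partner is ethyl azide, a chain of three nitrogens, N2, N7 and N9, with the ethyl group on N2. The other partner is a terminal alkyne, its triple bond running between C6 and C8. C8 carries a hydrogen and C6 carries a side chain. Bonds, told once for both: N2-C6 forms and N9-C8 forms, and no bond breaks as drawn. N7 stays between N2 and N9, and C6 stays bonded to C8.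

The one change is in the side chain. In both members the atom attached to C6 is a methylene carbon. In the methoxycarbonyloxy member this methylene carries the methoxycarbonyloxy group, a carbonate with a methoxy end, bound through oxygen. In the acetoxymethyl member it carries the acetoxymethyl group, a second methylene bearing an acetate ester. The changed group therefore sits one carbon away from C6, on an atom next to a reacting atom.

Each product is a five-membered ring of three nitrogens and two carbons, a triazole. N2 keeps its ethyl group, C6 its side chain and C8 its hydrogen.

The zero of both barriers is the separated molecules; no structure is optimised anew in the solvent model: the geometries are the gas-phase ones; every barrier below is an electronic energy at B3LYP-D3(BJ)/def2-SVP; two barriers that lie 1.0 kcal/mol or less apart count as too close to call.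

For the methoxycarbonyloxy member the barrier in the gas phase is 10.8 kcal/mol, for the acetoxymethyl member it is 12.0 kcal/mol, a gap of 1.2 kcal/mol with the methoxycarbonyloxy member as the lower.

The methoxycarbonyloxy member's barrier stands at 12.3 kcal/mol and the acetoxymethyl member's at 13.2 kcal/mol in a conductor-like polarizable continuum model of toluene: the two lie 0.9 kcal/mol apart, too close to call.

With the change of medium the methoxycarbonyloxy member's barrier moves by +1.5 kcal/mol and the acetoxymethyl member's by +1.2 kcal/mol; taken as the acetoxymethyl member's barrier less the methoxycarbonyloxy member's, the gap is +1.2 kcal/mol in the gas phase and +0.9 kcal/mol in the conductor-like model of toluene, a move of 0.3 kcal/mol.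

With 420 pairs of 327 reactions of this class counted, a barrier's move has a median size of 1.2 kcal/mol, a gap's move one of 0.2 kcal/mol, and eight of ten gaps move by no more than 0.5 kcal/mol; of the 226 pairs whose gap is called in the gas phase, the order is kept in the conductor-like model of toluene by 201, turned round by none and too close to call for 25; this pair is one of those counted.

Turning to a further pair of the class, the gap in the conductor-like model of toluene is usually found within 0.5 kcal/mol of the gap in the gas phase; a barrier by itself moves by 1.2 kcal/mol in the median, at least twice as far as a gap (0.2 kcal/mol); what is counted is how the change of medium carries through a pair, not the error of the continuum model.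

With 0.3 kcal/mol, the move of this pair's gap lies within the 0.5 kcal/mol that eight of ten keep; the methoxycarbonyloxy member has the lower barrier in the gas phase; in the conductor-like model of toluene the two are too close to call.

How often such an estimate holds was counted on some computed cases of the class; for further cases it may hold less often.

Outside that comparison, on the same geometries, the more reliable ωB97M-V/def2-TZVP gives gas-phase barriers of 16.9 kcal/mol for the methoxycarbonyloxy member and 19.1 kcal/mol for the acetoxymethyl member. In toluene, by the same solvent shifts as above, they become 18.4 kcal/mol for the methoxycarbonyloxy member and 20.3 kcal/mol for the acetoxymethyl member, so there the methoxycarbonyloxy member has the lower barrier.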